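`C[N-:5][N+:9]#[C:8]c1ccc(F)cc1.FC(F)(F)[C:6]#[N:1]`

My bonds to make are C8-N1 and N5-C6 in `C[N-:5][N+:9]#[C:8]c1ccc(F)cc1.FC(F)(F)[C:6]#[N:1]>>C[n:5]1[n:9][c:8](-c2ccc(F)cc2)[n:1][c:6]1C(F)(F)F`. The step drawn here, read from left to right, is a 1,3-dipolar cycloaddition of a nitrile imine to a cyano group. Partner A is `C[N-:5][N+:9]#[C:8]c1ccc(F)cc1`, which bears N5, C8 and N9, and partner B is `[N:1]#[C:6]C(F)(F)F`, which bears N1 and C6. I go through partner A atom by atom. N5 carries the methyl group and the formal negative charge. N9 carries the formal positive charge and a triple bond to C8. C8 bears the fluorophenyl ring. In partner B, C6 bears the trifluoromethyl group and a triple bond to N1. No bond is drawn as breaking. The product holds a five-membered ring. Partner A brings N5, N9 and C8 to that ring, and partner B brings N1 and C6. I see the connections now: N5 meets C6, and C8 meets N1.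

Three questions are open. How long are the new bonds at the saddle point? Which partner gives electrons? What does it cost to bend each partner into shape? I take them in that order.

The saddle point comes with a single imaginary frequency of 216i cm-1. The optimised structure has lengths of 2.39 Å for C8-N1 and 2.16 Å for N5-C6 at the transition state. The path ends with C8-N1 measuring 1.37 Å at the product end of the path and N5-C6 measuring 1.36 Å.

Lengths are one measure, and I want a second. The charges are IAO charges and the bond orders are of Wiberg's kind, in the IAO basis, at B3LYP-D3(BJ)/def2-SVP. How far has each bond come? At the saddle point I find a bond order of 0.17 for C8-N1 at the transition state and a bond order of 0.25 for N5-C6. C8-N1 has made 12% of its change in bond order, and N5-C6 has made 18% of its change in bond order. The two triple bonds of the drawing stand at a bond order of 2.14 for C8-N9 and a bond order of 2.64 for N1-C6. The two forming bonds have made 15% of their change in bond order on average, and the saddle point is early.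

Now the electrons. Which way do they go? Partner A has given up 0.19 e of charge at the transition state, and partner B has taken up 0.19 e of charge at the transition state. I check the orbitals as well: the gap from the HOMO of partner A to the LUMO of partner B at B3LYP-D3(BJ)/def2-SVP, 5.0 eV, is smaller than the gap from the HOMO of partner B to the LUMO of partner A at B3LYP-D3(BJ)/def2-SVP, 9.2 eV.

Next I need energies. Unless something else is named, an energy here is an electronic energy with zero-point energy at M06-2X/def2-TZVP on geometries from B3LYP-D3(BJ)/def2-SVP in the gas phase and a barrier is counted from the separated molecules. What does the bending cost? The electronic distortion energy of partner B at B3LYP-D3(BJ)/def2-SVP in the gas phase, 5.8 kcal/mol, is smaller than that of partner A, 10.6 kcal/mol. Against that cost stands an electronic interaction energy of -21.2 kcal/mol between the two distorted partners at the transition state at B3LYP-D3(BJ)/def2-SVP in the gas phase.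

How high is the climb? The calculation gives a 0.9 kcal/mol barrier at M06-2X/def2-TZVP//B3LYP-D3(BJ)/def2-SVP in the gas phase, in electronic energy with zero-point energy, above the separated molecules. I also start from the complex, which gives a 6.3 kcal/mol barrier at M06-2X/def2-TZVP//B3LYP-D3(BJ)/def2-SVP in the gas phase, in electronic energy with zero-point energy, above the complex of the two partners. What is the shape of the route? The path runs in one stage. Where does the step end? It arrives at a reaction energy of -89.9 kcal/mol at M06-2X/def2-TZVP//B3LYP-D3(BJ)/def2-SVP in the gas phase, in electronic energy with zero-point energy, between the separate, relaxed molecules of the two sides.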